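Let us start with what the drawing tells us. The diene `c1ccc([C:8]2=[CH:4]C[CH:1]=[CH:5]2)cc1` is a five-membered carbocycle with one methylene group, and its two double bonds are C4-C8 and C5-C1. A phenyl ring sits on C8, which is an inner carbon of the diene unit; C4 and C1 are the two ends, each carrying a hydrogen and each bonded to the ring methylene. The partner is formaldehyde, `[CH2:7]=[O:2]`, with nothing but hydrogens on C7.

Now we follow the atoms into the product `c1ccc([C:8]2=[CH:5][C@H:1]3C[C@@H:4]2[CH2:7][O:2]3)cc1`. C4-C7 forms and C1-O2 forms, two new bonds in the same step. C4-C8 drops to a single bond, C5-C1 drops to a single bond, and C7-O2 drops to a single bond. C8-C5 rises to a double bond, still bearing the phenyl ring on C8. The carbon end of the carbonyl group therefore lands on C4, the diene end next to the phenyl-bearing carbon, while the oxygen lands on C1, the remote end. The old methylene group becomes a one-carbon bridge over a new six-membered ring that contains O2.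

What does the climb to the saddle point cost, and what does the bicyclic ether give back? And how does each answer depend on the level we pick? Before any number goes on the board, we fix our convention: unless something else is named, an energy here is an electronic energy at B3LYP-D3(BJ)/def2-SVP in the gas phase, and a barrier is counted from the separated molecules.

The optimised structures come from that same level, and for the climb we write down an 11.0 kcal/mol barrier in electronic energy above the separated molecules at B3LYP-D3(BJ)/def2-SVP in the gas phase. Across the whole step the calculation finds a reaction energy of -15.6 kcal/mol in electronic energy between the separate, relaxed molecules of the two sides at B3LYP-D3(BJ)/def2-SVP in the gas phase.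

Every other level is a single point on those structures. We begin with the neighbours by name. One of them yields a 15.5 kcal/mol barrier in electronic energy above the separated molecules at B3LYP/6-31G(d)//B3LYP-D3(BJ)/def2-SVP in the gas phase; in electronic energy in the gas phase, the change from B3LYP-D3(BJ)/def2-SVP to B3LYP/6-31G(d)//B3LYP-D3(BJ)/def2-SVP raises the barrier, counted from the separated molecules, by 4.5 kcal/mol. Next on the board stands a 13.6 kcal/mol barrier in electronic energy above the separated molecules at B3LYP-D3(BJ)/def2-TZVP//B3LYP-D3(BJ)/def2-SVP in the gas phase, and in electronic energy in the gas phase, the change from B3LYP-D3(BJ)/def2-SVP to B3LYP-D3(BJ)/def2-TZVP//B3LYP-D3(BJ)/def2-SVP raises the barrier, counted from the separated molecules, by 2.6 kcal/mol.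

Then we turn to the second family of names. Here we note an 8.0 kcal/mol barrier in electronic energy above the separated molecules at PBE0-D3(BJ)/def2-SVP//B3LYP-D3(BJ)/def2-SVP in the gas phase, and in electronic energy in the gas phase, the change from B3LYP-D3(BJ)/def2-SVP to PBE0-D3(BJ)/def2-SVP//B3LYP-D3(BJ)/def2-SVP lowers the barrier, counted from the separated molecules, by 3.0 kcal/mol. Its companion has a 9.7 kcal/mol barrier in electronic energy above the separated molecules at PBE0-D3(BJ)/def2-TZVP//B3LYP-D3(BJ)/def2-SVP in the gas phase.

One name is left. For it, in electronic energy in the gas phase, the change from B3LYP-D3(BJ)/def2-SVP to ωB97X-D/def2-TZVP//B3LYP-D3(BJ)/def2-SVP raises the barrier, counted from the separated molecules, by 5.2 kcal/mol, and for the whole step we obtain a reaction energy of -15.3 kcal/mol in electronic energy between the separate, relaxed molecules of the two sides at ωB97X-D/def2-TZVP//B3LYP-D3(BJ)/def2-SVP in the gas phase.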